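Student: What becomes of this ring when it splits into two molecules, and how is the reaction energy quoted for that split to be read?

Tutor: Take the drawing as it stands: `C1CC1C[C:6]1(CC2CC2)[N:2]=[N:9][CH2:1][S:7]1>>C1CC1C[C-:6](CC1CC1)[S+:7]=[CH2:1].[N:9]#[N:2]`. Two cyclopropylmethyl groups sit on C6, one of the carbons of the ring, and this carbon carries no hydrogen. Each of these groups is a three-membered carbon ring joined through a methylene link. The other ring carbon, C1, is a plain methylene with two hydrogens and no carbon substituent. As drawn, from left to right, this step is a loss of dinitrogen from a 2,5-dihydro-1,3,4-thiadiazole to a reactive thiocarbonyl ylide, which goes on to a thiirane in the Barton-Kellogg olefination. The left side is one molecule, `[CH2:1]1[N:9]=[N:2][C:6](CC2CC2)(CC2CC2)[S:7]1`, a five-membered ring of two carbons, two nitrogens and one sulfur, with a double bond between its two nitrogens. On the right stand two molecules. One is dinitrogen, `[N:9]#[N:2]`, which holds N2 and N9 in a triple bond. The other is `[CH2:1]=[S+:7][C-:6](CC1CC1)CC1CC1`, an open chain with the sulfur in it. Two bonds break: C1-N9 and N2-C6. No pair of atoms is bonded on the right that is unbonded on the left. C1-S7 rises to a double bond, with C1 as a terminal methylene. S7 carries a formal positive charge and C6 a formal negative charge, where the reactant has no formal charges at all.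

Throughout this class one molecule becomes two; the level is B3LYP-D3(BJ)/def2-SVP in the gas phase, for geometries and harmonic frequencies too; the two reaction energies told here are taken between the separate, relaxed molecules of the two sides, as the product side's energy less the reactant side's. This step's reaction energy: 15.2 kcal/mol in electronic energy, 10.2 kcal/mol with zero-point energy; the correction is -5.0 kcal/mol. The correction is a change in zero-point energy, the energy that every vibration keeps even at absolute zero: where one molecule splits, some of its vibrations turn into translation and rotation of the two parts, which takes from the product side's zero-point energy. For the 8,900 computed steps of whatever class in which one molecule becomes two, the largest with 27 non-hydrogen atoms, the corrections have -3.7 kcal/mol as their median, and four in five of them lie from -5.0 kcal/mol to -2.4 kcal/mol; a step of an unknown class can go by the rule by the count of molecules: take 3.7 kcal/mol off its electronic reaction energy, with a margin of 1.3 kcal/mol. Within the class, over 36 counted steps, the correction has its median at -4.5 kcal/mol; -5.0 kcal/mol to -4.2 kcal/mol holds four of five; this step's own correction lies at the lower end of that range. Knowing the class sharpens the estimate: take 4.5 kcal/mol off the electronic reaction energy of a further step to reach the one with zero-point energy, margin 0.5 kcal/mol, that range's farthest reach from its median, which covers at least four in five of the counted steps; neither margin says how accurate a reaction energy is at this level: each measures the spread of the correction. For this step the estimate by the count of molecules is 11.5 kcal/mol, the computed value 10.2 kcal/mol: 1.3 kcal/mol away, inside the count's margin of 1.3 kcal/mol. With the class's median instead, 15.2 kcal/mol less 4.5 kcal/mol makes 10.7 kcal/mol, 0.5 kcal/mol away from the computed 10.2 kcal/mol, inside the class's margin of 0.5 kcal/mol; here the class's rule comes nearer. With the geometries unchanged, a better level, ωB97M-V/def2-TZVP, gives this step an electronic reaction energy of +9.2 kcal/mol.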